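`O=c1o[cH:7][cH:4][cH:5][c:3]1F.Br[C:2]#[CH:9]>>O=C1O[C@H:7]2[CH:4]=[CH:5][C@:3]1(F)[C:2](Br)=[CH:9]2`

`O=c1o[cH:7][cH:4][cH:5][c:3]1Cl.Br[C:2]#[CH:9]>>O=C1O[C@H:7]2[CH:4]=[CH:5][C@:3]1(Cl)[C:2](Br)=[CH:9]2`

Taken from left to right as drawn, the one reaction is a Diels-Alder reaction of a 2-pyrone with an alkyne and so is the other.

The fluoro member carries a fluorine atom on C3 and the chloro member a chlorine atom on the same carbon; this halogen is the single change between the two structures. On the left-hand side of each reaction stand the halogenated pyrone and an alkyne with bromine on C2 and hydrogen on C9. On the right-hand side stands one bicyclic molecule. In both members, the right-hand side has two bonds that the left-hand side lacks: C3-C2 and C7-C9, which join the two alkyne carbons to the pyrone carbons C3 and C7. No bond is gone outright. Within the pyrone ring, C3-C5 and C4-C7 drop to single bonds and C5-C4 rises to a double bond, while the triple bond C2-C9 of the alkyne becomes a double bond. The halogen sits directly on C3, one of the atoms whose bonds change, on both sides of the reaction. On the left, C3 is a ring carbon bound to the carbonyl carbon and to C5; on the right, it is a bridgehead carbon that also holds C2. C7, the other pyrone carbon that takes up a new bond, is reached from C3 through C5 and C4.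

Either member's reaction energy is a difference between the separate, relaxed molecules of the two sides: right-hand side less left-hand side; which member has the lower, that is the more negative, reaction energy is said only for differences above 1.0 kcal/mol; the four numbers rest on the structures optimised at B3LYP-D3(BJ)/def2-SVP, on which the harmonic frequencies are computed at the same level; the reaction energies compared come from the single level B3LYP-D3(BJ)/def2-SVP, for the gas phase; free energy is meant at 298.15 K, with each molecule as an ideal gas at 1 atm; both reactions join two molecules into one; the entropy lost with the free motion of two molecules enters only the free energy, with a plus sign.

For the reaction energy in electronic energy the calculation returns -42.2 kcal/mol for the fluoro member and -39.6 kcal/mol for the chloro member; the two differ by 2.6 kcal/mol, with the fluoro member the lower.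

The fluoro member's reaction energy in free energy amounts to -26.1 kcal/mol, the chloro member's to -23.5 kcal/mol; the difference comes to 2.6 kcal/mol, and the lower value belongs to the fluoro member.

Run the chloro member's reaction forwards and the fluoro member's backwards, on paper: the energy of that exchange is the chloro member's reaction energy less the fluoro member's.

As the kind of energy changes, the fluoro member's reaction energy shifts by +16.1 kcal/mol, the chloro member's by +16.1 kcal/mol; the difference is +2.6 kcal/mol both times: unchanged to the tenth.

The count for this class covers 533 pairs built from 315 reactions: by size, reaction energies shift by 17.9 kcal/mol in the median and differences change by 0.6 kcal/mol; eight in ten differences change by no more than 1.9 kcal/mol; for the 414 pairs that can be ranked in electronic energy, the ranking in free energy is the same in 359, reversed in 2 and too close to call in 53; that count includes this pair.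

If the pair is a new one of this class, the difference in free energy can be put equal to the one in electronic energy, a rule that is off by 1.9 kcal/mol or less eight times out of ten; in 359 of the 414 ranked pairs the lower member stays the same; single reaction energies are shifted at least twice as much, 17.9 kcal/mol against 0.6 kcal/mol in the median; agreement between the two settings is counted; the accuracy of the harmonic treatment is a separate matter.

In this pair the difference is the same to the tenth at both settings, within the rule's 1.9 kcal/mol; in electronic energy as in free energy, the lower reaction energy belongs to the fluoro member.

How often such an estimate holds was counted on some computed cases of the class; for further cases it may hold less often.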